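`C[C:8]1(C)[N:3]=[N:5][C:4](c2ccoc2)(c2ccoc2)[S:2]1`

In this case the two ring carbons that lose nitrogen carry different groups. C8 holds two methyl groups. C4 holds two furan rings, each joined through a ring carbon that is not next to the oxygen, and neither C8 nor C4 bears a hydrogen. The five-membered ring runs from C8 through N3 and N5 to C4 and closes through S2, so the sulfur is bonded to both substituted carbons. The reaction as drawn is `C[C:8]1(C)[N:3]=[N:5][C:4](c2ccoc2)(c2ccoc2)[S:2]1>>C[C:8](C)=[S+:2][C-:4](c1ccoc1)c1ccoc1.[N:3]#[N:5]`. As drawn, from left to right, this step is a loss of dinitrogen from a 2,5-dihydro-1,3,4-thiadiazole to a reactive thiocarbonyl ylide, which goes on to a thiirane in the Barton-Kellogg olefination.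

Reading the two sides against each other, C8-N3 breaks and N5-C4 breaks, and the two nitrogen atoms leave as one molecule with a triple bond between them, where the ring has a double one. In the organic product, C8-S2 rises to a double bond, S2 carries a formal positive charge, and C4, still holding both furan rings, carries a formal negative charge.

How high does the saddle point of this step stand, and how far apart do the levels place it? The saddle point and the minima on both sides were optimised at B3LYP-D3(BJ)/def2-SVP in the gas phase, and each further level is a single point on those geometries. The further levels are ωB97X-D/def2-SVP, ωB97X-D/def2-TZVP and ωB97X-D/6-311+G(d,p). Energies are given in electronic energy at B3LYP-D3(BJ)/def2-SVP in the gas phase, unless something else is named, and a barrier is counted from the reactant at its lowest located minimum.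

The shifts come first, starting with the level that keeps the basis set of the geometry. With B3LYP-D3(BJ)/def2-SVP as the reference, ωB97X-D/def2-SVP//B3LYP-D3(BJ)/def2-SVP gives a barrier, counted from the reactant at its lowest located minimum, that is 9.8 kcal/mol higher, in electronic energy in the gas phase. Next in the line of basis sets, with B3LYP-D3(BJ)/def2-SVP as the reference, ωB97X-D/def2-TZVP//B3LYP-D3(BJ)/def2-SVP gives a barrier, counted from the reactant at its lowest located minimum, that is 6.2 kcal/mol higher, in electronic energy in the gas phase. For the last of the three, with B3LYP-D3(BJ)/def2-SVP as the reference, ωB97X-D/6-311+G(d,p)//B3LYP-D3(BJ)/def2-SVP gives a barrier, counted from the reactant at its lowest located minimum, that is 7.5 kcal/mol higher, in electronic energy in the gas phase.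

What, then, are the barriers themselves? Computed for this saddle point, the geometry's own level yields a 20.7 kcal/mol barrier at B3LYP-D3(BJ)/def2-SVP in the gas phase, in electronic energy, above the reactant at its lowest located minimum. The first of the single points comes to a 30.5 kcal/mol barrier at ωB97X-D/def2-SVP//B3LYP-D3(BJ)/def2-SVP in the gas phase, in electronic energy, above the reactant at its lowest located minimum. The second yields a 26.9 kcal/mol barrier at ωB97X-D/def2-TZVP//B3LYP-D3(BJ)/def2-SVP in the gas phase, in electronic energy, above the reactant at its lowest located minimum. The third comes to a 28.2 kcal/mol barrier at ωB97X-D/6-311+G(d,p)//B3LYP-D3(BJ)/def2-SVP in the gas phase, in electronic energy, above the reactant at its lowest located minimum.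

Now the other end of the path: where do the two products lie relative to the ring? For the products, the geometry's own level yields a 3.5 kcal/mol reaction energy at B3LYP-D3(BJ)/def2-SVP in the gas phase, in electronic energy, between the separate, relaxed molecules of the two sides. The first of the single points comes to a 10.9 kcal/mol reaction energy at ωB97X-D/def2-SVP//B3LYP-D3(BJ)/def2-SVP in the gas phase, in electronic energy, between the separate, relaxed molecules of the two sides. The second yields a 1.9 kcal/mol reaction energy at ωB97X-D/def2-TZVP//B3LYP-D3(BJ)/def2-SVP in the gas phase, in electronic energy, between the separate, relaxed molecules of the two sides. The third, which ends the series, comes to an 8.6 kcal/mol reaction energy at ωB97X-D/6-311+G(d,p)//B3LYP-D3(BJ)/def2-SVP in the gas phase, in electronic energy, between the separate, relaxed molecules of the two sides.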